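`N#Cc1cccc([C:4]2=[CH:5][CH2:7][CH:8]=[CH:11][CH2:1]2)c1`

Let me read the ring before anything else. It has six carbons, with a double bond drawn between C4 and C5 and another between C8 and C11. C4 carries the only substituent, an aryl group: a benzene ring with a cyano group meta to the link. Next to C4 sits C1, a saturated carbon. Across the ring from C1 sits C7, the other saturated carbon. C1 has C4 and C11 as neighbours, and C7 has C5 and C8, so each saturated carbon is flanked by two alkene carbons. I name one hydrogen on each after its carbon: H1 on C1, H7 on C7. I write the step out to have it in front of me: `N#Cc1cccc([C:4]2=[CH:5][CH2:7][CH:8]=[CH:11][CH2:1]2)c1>>N#Cc1cccc(-[c:4]2[cH:5][cH:7][cH:8][cH:11][cH:1]2)c1.[H][H]`.

The step drawn here, read from left to right, is a loss of dihydrogen from a cyclohexa-1,4-diene to an arene.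

Now I list what must happen. H7-H1 forms. H7-C7 breaks. C1-H1 breaks. That makes one bond formed and two bonds broken, and the cyano-bearing ring stands outside all three. On the right, the six ring carbons are drawn as an arene, and the second product is dihydrogen.

What would one expect from the structures alone? One would expect H1 and H7 to be drawn toward each other in a single cyclic motion. The forecaster reasoned that no radical or ionic intermediate would form along the way. It expected a smooth path in one stage. The forecaster argued that two carbon-hydrogen bonds, which it mistook for strong ones though they are doubly allylic and weak for their kind, would have to stretch considerably before the new bond between the hydrogens was well developed. From that the forecaster guessed a value for the barrier. The forecaster pictured a central transition state, with both carbon-hydrogen distances lengthened by a similar fraction. It concluded that H7-C7 and C1-H1 would change together, because both hydrogens would have to move in concert.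

Two conventions come next, and then I walk the path. What follows is electronic energy at B3LYP-D3(BJ)/def2-SVP in the gas phase wherever nothing else is named, with each barrier counted from the minimum at the reactant end of the path. Bond orders are Wiberg bond orders in the IAO basis.

My stop near the start: how close do H1 and H7 stand, and what holds each to its carbon? 1% into the stretch of the path in which the bonds change, the electronic energy at B3LYP-D3(BJ)/def2-SVP in the gas phase stands at 21.0 kcal/mol above the minimum at the reactant end of the path; H7-H1 is 1.63 Å long (bond order 0.04), H7-C7 is 1.15 Å long (0.86), C1-H1 is 1.15 Å long (0.87).

Next I go to the top of the climb. Where does it lie? The transition state lies at 35% of the stretch of the path in which the bonds change. And the same three bonds there? 35% into the stretch of the path in which the bonds change, the electronic energy at B3LYP-D3(BJ)/def2-SVP in the gas phase stands at 46.4 kcal/mol above the minimum at the reactant end of the path; H7-H1 is 1.03 Å long (bond order 0.42), H7-C7 is 1.50 Å long (0.46), C1-H1 is 1.50 Å long (0.46). The blind forecast that the transition state would be central holds: judged by how far the bond changes have come, the transition state is central.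

I fix the height of that saddle point now. It comes out as a 46.4 kcal/mol barrier in electronic energy above the minimum at the reactant end of the path at B3LYP-D3(BJ)/def2-SVP in the gas phase. Beside that stands a 49.5 kcal/mol barrier in electronic energy above the minimum at the reactant end of the path at ωB97M-V/def2-TZVP//B3LYP-D3(BJ)/def2-SVP in the gas phase. The blind forecast of 44.0 kcal/mol for the barrier in electronic energy above the minimum at the reactant end of the path at B3LYP-D3(BJ)/def2-SVP in the gas phase was 2.4 kcal/mol too low.

Now I compare the two breaking bonds directly. How do they stand against each other at the saddle point? H7-C7 and C1-H1 are about equally far along at the transition state. And over the whole stretch? H7-C7 reaches half of its change at 35% of the stretch of the path in which the bonds change, and C1-H1 reaches half of its change at 35% of that stretch. Along the path H7-C7 and C1-H1 change together. As for the sequence, the blind forecast that the two bonds would change together along the path is left without a verdict here.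

I walk on beyond the top and look at the same three bonds once more. 73% into the stretch of the path in which the bonds change, the electronic energy at B3LYP-D3(BJ)/def2-SVP in the gas phase stands at 32.0 kcal/mol above the minimum at the reactant end of the path; H7-H1 is 0.78 Å long (bond order 0.86), H7-C7 is 1.90 Å long (0.10), C1-H1 is 1.89 Å long (0.10). At 73% of that stretch the path is not yet at its end: the energy there lies 34.6 kcal/mol above the minimum at the product end of the path. The step closes with a reaction energy of -2.6 kcal/mol in electronic energy between the minima at the two ends of the path at B3LYP-D3(BJ)/def2-SVP in the gas phase. The blind forecast that the path would run in one stage holds: the path has a single stage.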